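Look at the board, everyone: `CCOC(=O)[C:9]1=[CH:4][C:6](=O)[C@H:5]1F>>CCOC(=O)/[C:9]([CH:4]=[C:6]=O)=[CH:5]/F`. The forecaster thought that this four-membered ring should open to a vinylketene. As drawn, from left to right, this step is an electrocyclic ring opening of a cyclobutenone to a vinylketene.

Now read the drawing with me. The reactant is a four-membered ring. Its atoms run C9, C4, C6, C5: C9 carries the ester group, C6 the carbonyl oxygen and C5 the fluorine. One bond breaks, C6-C5. Across the arrow, C4-C9 drops to a single bond, C6-C4 rises to a double bond and C9-C5 rises to a double bond.

So how hard should this be, if all you have is the drawing? The forecaster reasoned that the carbonyl carbon should flatten readily into a ketene. It reasoned that the ester should ease the climb a little by stabilising the delocalised transition state. It also expected a fluorine turning outward to lower the barrier, but it mistook the direction: the drawn product has the fluorine cis to the ketene group, so here the fluorine turns inward. The forecaster concluded that all this should keep the barrier down, and it guessed a figure on that reasoning.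

And what should the transition state look like? The forecaster pictured a stretched C6-C5 with the pi bonds in mid-shift. It guessed a definite length for that bond. The ketene and the alkene should be unfinished at that point, and the forecaster concluded that the transition state should be central.

Now to the calculation. How high is the climb? Let us fix the terms: energies are given in electronic energy at ωB97M-V/def2-TZVP//B3LYP-D3(BJ)/def2-SVP in the gas phase, unless something else is named, and a barrier is counted from the minimum at the reactant end of the path. The path runs in one stage. The calculation gives a barrier in electronic energy above the minimum at the reactant end of the path at ωB97M-V/def2-TZVP//B3LYP-D3(BJ)/def2-SVP in the gas phase that comes to 35.7 kcal/mol. The blind forecast of 25.0 kcal/mol for the barrier in electronic energy above the minimum at the reactant end of the path at ωB97M-V/def2-TZVP//B3LYP-D3(BJ)/def2-SVP in the gas phase came out 10.7 kcal/mol too low. The step as a whole comes with a reaction energy in electronic energy between the minima at the two ends of the path at ωB97M-V/def2-TZVP//B3LYP-D3(BJ)/def2-SVP in the gas phase that comes to -7.7 kcal/mol.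

Next, take the bond that breaks. You start with C6-C5 at 1.57 Å at the reactant end of the path and arrive at C6-C5 at 2.09 Å at the transition state. The forecast of 2.10 Å for C6-C5 came out 0.01 Å too long, which counts as a hit.

One definition before we go on: by bond order is meant the Wiberg bond order in the IAO basis, by charge the IAO charge, at B3LYP-D3(BJ)/def2-SVP. What about the two atoms of the breaking bond? The carbonyl carbon goes from a charge of 0.36 e on C6 at the reactant end of the path to a charge of 0.39 e on C6 at the transition state. Its partner goes from a charge of 0.13 e on C5 at the reactant end of the path to a charge of 0.09 e on C5 at the transition state.

How far have the bonds come by the saddle point? Around the ring you read C6-C5 with a bond order of 0.42 and C6-C4 with a bond order of 1.32. Next to them stand C9-C5 with a bond order of 1.27 and C4-C9 with a bond order of 1.39. Put on a scale, C6-C5 stands at 56% of its change in bond order. As to the look of the saddle point, the blind forecast that the transition state would be central holds: this is a central transition state.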